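`c12c(cccc2cccc1)NC(=O)c1cc(ccc1)[C@H]1CS[C@@H](S(=O)(=O)[N:4]2[CH2:5][CH2:6][O:3][CH2:2][CH2:1]2)C1`

Next to the moving part sit the sulfonyl group on N4 and, just beyond it, a saturated ring containing sulfur. The sulfonyl sulfur is bonded to the ring carbon beside that ring sulfur. Another carbon of the same ring carries a benzene ring, and an amide links the benzene ring to a naphthyl group. Here is the compound: `c12c(cccc2cccc1)NC(=O)c1cc(ccc1)[C@H]1CS[C@@H](S(=O)(=O)[N:4]2[CH2:5][CH2:6][O:3][CH2:2][CH2:1]2)C1`

The atoms to follow are C5-C6-O3-C2-C1-N4, the whole morpholine ring, with O3 opposite N4. No bond forms or breaks: this is a morpholine ring passing out of its chair. The sulfonyl group and everything attached to it hang from N4. Both energies and geometries stem from a neural network potential, OrbMol v2.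

The forecaster looked at the drawing alone and treated the ring as a saturated carbocycle of the same size, since leaving the chair forced eclipsing about C1-C2 and C5-C6. The oxygen O3 carried no hydrogens and had short bonds, which removed some torsional and flagpole strain and promised a slightly lower barrier and end point. The sulfonyl-bearing nitrogen was already partly flattened and pyramidalised easily, so torsions around N4 were judged cheap, especially if the half-chair-like crossing placed its flattening near N4. The sulfonyl group was thought to sit comfortably in the chair, its oxygens staggered against C1 and C5, and to rotate out of trouble in a twist form at little extra cost. The distant amide and naphthyl parts were given almost no say, apart from a possible weak contact in the gas phase. The forecaster therefore settled on a barrier a little below the carbocycle value and an end point that was a true but shallow twist-boat minimum above the chair.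

Now for what the calculation found. The two minima are a chair and a boat-like form. Watch N4 first, the atom carrying the sulfonyl group. The total of the bond angles around N4 goes from about 355° in the chair to 359° in the transition structure and to about 360° in the boat-like form. Then look at the ring as a whole. The total pucker of the ring moves from 0.56 Å through 0.56 Å at the saddle point to 0.73 Å.

Those are the shapes, and the energies come next. Barriers count from the first minimum, in gas-phase electronic energy, unless noted. Leaving the chair takes an 8.2 kcal/mol barrier in electronic energy. The barrier is that of one initial conformer. The same crossing carries a barrier of 8.3 kcal/mol in free energy at 298 K, low modes after Grimme. The guess for the barrier in electronic energy, 9.5 kcal/mol, proved 1.3 kcal/mol too high.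

Counted from the start, the final form is 4.6 kcal/mol higher in electronic energy. In free energy at 298 K the end lies at 4.7 kcal/mol against the start. The guess for end minus start in electronic energy, 5.5 kcal/mol, ended up 0.9 kcal/mol too high. Note also 3.6 kcal/mol in electronic energy for the reverse step.

The potential aims to copy ωB97M-V in def2-TZVPD. When you draw this sulfonyl morpholine in your models, keep a limit in mind. This is the first leg of a ring inversion; the way on to the other chair was not computed.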